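Look at the groups around the reacting atoms in this one molecule and at the two molecules it gives: `[H]/N=[CH:7]\[C:1](C)=[C:5](\O)[O:8]C>>[H]/N=[CH:7]\[O:8]C.C[C:1]#[C:5]O`. The bonds that change in this step: a carbon-oxygen bond forms, a carbon-carbon bond breaks, a carbon-oxygen bond breaks and a carbon-carbon double bond becomes a triple bond; the members of its class, steps that start from one molecule, drawn from a public data set and recomputed here, share this pattern. In the steps of one class the same bonds change and the same ones share an atom; the members have at most 10 non-hydrogen atoms.

What does C1 carry? You find a methyl group and, through a single bond, C7, the carbon of an imine group whose nitrogen bears one hydrogen. C1 is double-bonded to C5, and C5 carries a hydroxyl group and O8, the oxygen of a methoxy group. Where do C7 and O8 stand in the drawing? They are unbonded: C7 sits on C1, O8 sits on C5, and C1 and C5 are neighbours. Which bonds change between these four atoms? C1-C7 breaks, C5-O8 breaks and C7-O8 forms, while C1-C5 becomes a triple bond. At the saddle point, C7, C1, C5 and O8 form a ring of four atoms. What comes out? In one product, C7 now bears the methoxy group through the new C7-O8 bond, alongside its hydrogen and its doubly bonded nitrogen: `[H]/N=C\OC`. In the other, the new triple bond joins C1, bearing the methyl group, to C5, bearing the hydroxyl group: `CC#CO`.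

Barriers from the minimum at the reactant end of the path, in electronic energy, in the gas phase, on geometries optimised at B3LYP-D3(BJ)/def2-SVP. 97.5 kcal/mol at M06-2X/def2-TZVP, 96.2 kcal/mol at ωB97M-V/def2-TZVP: this step's barrier moves by -1.3 kcal/mol between the two. The class's own record, 87 steps computed alike: a median move of -2.3 kcal/mol, eight of ten from -3.5 kcal/mol to -1.5 kcal/mol: this step lies over the upper end of that span. The barrier at ωB97M-V/def2-TZVP of a next step computed alike is estimated by its barrier at M06-2X/def2-TZVP with the class's median added, give or take 1.2 kcal/mol: of the steps counted, eight of ten or more bear that out. Taken as it is, this step's barrier at M06-2X/def2-TZVP misses the one at ωB97M-V/def2-TZVP by 1.3 kcal/mol; the sum with the median, 95.2 kcal/mol, is 1.0 kcal/mol off, within the allowance; that allowance is the span's longer side from the median: a step can lie beyond the end nearer the median and within the allowance. This step is itself among the 87 steps counted.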